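`[CH:8]#[N+:4][O-:2].CC(C)(Br)[CH:9]=[O:1]`

We begin with the ring of five reacting atoms: C8, N4 and O2 from one molecule, C9 and O1 from the other. Let us put the hydrogen member on the board, `[CH:8]#[N+:4][O-:2].CC(C)(Br)[CH:9]=[O:1]>>CC(C)(Br)[C@@H:9]1[O:2][N:4]=[CH:8][O:1]1`. Reading across the arrow, C8-O1 forms, O2-C9 forms, and the five atoms close into one ring. O1-C9 drops to a single bond, and N4-C8 drops from a triple to a double bond.

Now we make one change. The hydrogen on C8 gives way to a vinyl group, and the partner bearing the bromine stays exactly as it was: `C=C[C:8]#[N+:4][O-:2].CC(C)(Br)[CH:9]=[O:1]>>C=C[C:8]1=[N:4][O:2][C@H:9](C(C)(C)Br)[O:1]1`. The new group sits directly on a reacting atom, a carbon that gains a bond in this step. That leaves us with three questions. What happens to the barrier? What happens to C8-O1, the bond made at the carbon that carries the group? And what happens at O2-C9, across the ring from that carbon?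

We need energies now, and energies are given in electronic energy at ωB97M-V/def2-TZVP//B3LYP-D3(BJ)/def2-SVP in the gas phase and a barrier is counted from the separated molecules, unless something else is named. Going from the hydrogen member to the vinyl member lowers the barrier in electronic energy above the separated molecules at ωB97M-V/def2-TZVP//B3LYP-D3(BJ)/def2-SVP in the gas phase by 5.1 kcal/mol, from 13.8 kcal/mol to 8.7 kcal/mol.

We turn to the transition states, and for what comes next, the bond orders are of Wiberg's kind, in the IAO basis, at B3LYP-D3(BJ)/def2-SVP. We take C8-O1 to start with, at the carbon we changed. The hydrogen member shows 1.92 Å for C8-O1 and 2.20 Å for O2-C9 at the transition state of the hydrogen member, and the vinyl member shows 1.95 Å for C8-O1 and 2.14 Å for O2-C9 at the transition state of the vinyl member. Setting the two side by side, the two members are about the same in the C8-O1 distance, the mean share of their change in bond order that the two forming bonds have made and the synchronicity, all at the transition state.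

Then we look across the ring, at O2-C9, where the calculation separates the two: O2-C9 at the transition state of the vinyl member, 2.14 Å, is shorter than that bond at the transition state of the hydrogen member, 2.20 Å.

Which of the two new bonds has come further within each member? At the transition state of the hydrogen member, C8-O1 and O2-C9 are about equally far along, and O2-C9 and C8-O1 are about equally far along at the transition state of the vinyl member. Where do these saddle points stand on the path? The transition state is early in both members.

Where does the step end, once the ring is closed? The reaction energy in electronic energy between the separate, relaxed molecules of the two sides at ωB97M-V/def2-TZVP//B3LYP-D3(BJ)/def2-SVP in the gas phase for the hydrogen member, -40.3 kcal/mol, is higher than that for the vinyl member, -43.4 kcal/mol.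

To close, we write up the pair of barriers at the level of the geometries: the barrier in electronic energy above the separated molecules at B3LYP-D3(BJ)/def2-SVP in the gas phase for the vinyl member, 6.3 kcal/mol, is lower than that for the hydrogen member, 11.4 kcal/mol.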